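Today you have two reactions on the board. The first reaction is `O1[C:12](=[O:5])[C@@H:9]([CH3:7])[CH2:8]1>>[O+](=[C:12]([OH:5])[CH:9]=[CH2:7])[CH2-:8]`, and the second reaction is `CC(C)[C@H]1[O:11][C@H:4]1[CH3:14]>>CC(C)[C@H]1[O+:11]=[C-:4]1.[CH4:14]`. They share no molecule. You will read each one off its drawing, and then follow its barrier through five kinds of energy.

Begin with the first reaction. What goes in? One molecule, `O1[C:12](=[O:5])[C@@H:9]([CH3:7])[CH2:8]1`. It is a cyclic ester. Its ring has four members, one oxygen and three carbons. Now go round that ring with the labels. The ring oxygen, which bears no label, is bonded to the carbonyl carbon C12. C12 is bonded to C9, C9 to the methylene carbon C8, and C8 to the ring oxygen again. O5 is the carbonyl oxygen on C12. C9 also bears a methyl group, whose carbon is C7, and H7 is one of the hydrogens on C7.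

Which bonds change? C7-H7 breaks and O5-H7 forms: the hydrogen leaves the methyl carbon and arrives on the carbonyl oxygen. C9-C8 breaks, and that opens the ring. C7-C9 rises to a double bond. C12-O5 drops to a single bond. Count them with me: two bonds break and one bond forms.

What is there at the end that was absent at the start? Look at `[O+](=[C:12]([OH:5])[CH:9]=[CH2:7])[CH2-:8]`. It is an open chain. O5 is now the oxygen of a hydroxyl group on C12. C9 and C7 make up a vinyl group on C12. The former ring oxygen is drawn with a double bond to C12 and a positive formal charge. C8 still hangs on that oxygen, and it is drawn as a methylene end with a negative formal charge.

How high is the barrier of this reaction? You need the convention before any energy. All barriers here stand at ωB97M-V/def2-TZVP on geometries from B3LYP-D3(BJ)/def2-SVP in the gas phase; each barrier is counted from the minimum at the reactant end of the path. Temperature 298.15 K; zero-point and thermal terms from the frequencies at B3LYP-D3(BJ)/def2-SVP. The barrier of the first reaction, kind by kind, in kcal/mol: 96.9 (electronic energy), 93.3 (with zero-point energy), 93.2 (enthalpy), 93.5 (free energy, harmonic, 1 atm), 93.5 (free energy, low modes after Grimme, 1 M).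

Now turn to the second reaction. What goes in? Again one molecule, `CC(C)[C@H]1[O:11][C@H:4]1[CH3:14]`. It is an epoxide. Its ring has three members, one oxygen and two carbons. O11 is the ring oxygen. C4 is a ring carbon, and it bears the hydrogen H4 and the methyl carbon C14. The other ring carbon has no label, and it bears an isopropyl group and a hydrogen.

Which bonds change here? C4-H4 breaks, C4-C14 breaks, and C14-H4 forms. You see that the hydrogen and the methyl group both leave C4 and end up bonded to each other. O11-C4 rises to a double bond. The count is again two bonds that break and one that forms.

What is there at the end? One product is methane, `[CH4:14]`. The other is `CC(C)[C@H]1[O+:11]=[C-:4]1`. Its ring of three is still closed, and the isopropyl group is untouched. O11 is drawn with a positive formal charge. C4 is drawn with a negative formal charge, and its bonds all run to ring atoms.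

How high is this barrier, kind by kind? From electronic energy to free energy, the second reaction's barrier in kcal/mol reads 96.3, 91.6 (zero-point energy added), 92.0 (enthalpy), 91.4 (free energy, harmonic, 1 atm), 91.3 (free energy, low modes after Grimme, 1 M).

Put the two side by side. On the count of molecules and on the hydrogen, the second reaction's one reactant molecule ends as two molecules, the first reaction's stays one; in both a hydrogen is among the atoms whose bonds form or break. What else do the drawings tell you? Each reactant is a small ring that holds one oxygen. Each reaction ends with an oxygen drawn positive and a carbon drawn negative. The ester ring opens, while the epoxide ring stays closed. In the ester the hydrogen travels from carbon to oxygen; in the epoxide it travels from carbon to carbon. The two differ in much else too, and the drawings show it.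

What does the zero-point energy do to each barrier? In the calculation, adding zero-point energy moves the second reaction's barrier by -4.7 kcal/mol and the first reaction's by -3.6 kcal/mol: the second reaction's step is the lower by 1.1 kcal/mol. And the step from enthalpy to free energy? From enthalpy to free energy (harmonic, 1 atm) the first reaction's barrier shifts by +0.3 kcal/mol and the second's by -0.6 kcal/mol: the two steps are about the same.

Where do these zero-point steps stand among many other computed reactions? -3.6 kcal/mol is the first reaction's zero-point step; the 5,363 computed reactions in which one molecule stays one have a median of -2.2 kcal/mol, with the first tenth at -3.9 kcal/mol and the last at -0.9 kcal/mol: it lies between the two tenths. The second reaction's zero-point step, -4.7 kcal/mol, lies between the first and the last tenth of the 1,588 computed reactions in which one molecule ends as more: median -4.2 kcal/mol, first and last tenth -6.1 kcal/mol and -2.3 kcal/mol.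

What happens at the change of standard state? From 1 atm to 1 M neither free-energy barrier moves: in each reaction one species becomes one saddle point.

How do the two barriers stand to each other at the two ends of the series? The computed answer is that in electronic energy the two barriers lie within 1.0 kcal/mol of each other; in free energy (low modes after Grimme, 1 M) the first reaction's is the higher by 2.2 kcal/mol.

How often does a pair of this kind behave this way in its zero-point steps? As in 73 of 100 pairs of this kind, the reaction whose molecule ends as more has the lower zero-point step.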